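`C/[N:2]=[CH:1]/[C:7](C)=[CH:6]\[O:3][SiH:5](C)C`

Same in both reactions: the open chain O3, C6, C7, C1, N2, the methyl group on N2, and the dimethylsilyl group that starts on O3 and ends on N2. Here is the methyl member as drawn: `C/[N:2]=[CH:1]/[C:7](C)=[CH:6]\[O:3][SiH:5](C)C>>C[N:2](/[CH:1]=[C:7](/C)[CH:6]=[O:3])[SiH:5](C)C`. Si5 moves along the chain in one step. N2-Si5 forms and O3-Si5 breaks. The drawn structures of both members also show C6-O3 and C1-C7 each rising to a double bond, while N2-C1 and C7-C6 each drop to a single bond.

The one change is the group on C7: methyl in `C/[N:2]=[CH:1]/[C:7](C)=[CH:6]\[O:3][SiH:5](C)C`, propanoyl in `CCC(=O)[C:7](/[CH:1]=[N:2]/C)=[CH:6]/[O:3][SiH:5](C)C`. The propanoyl group brings a carbon-oxygen double bond of its own into the molecule. C7 gains or loses no bond to silicon, oxygen or nitrogen, and it is bonded to none of the atoms that do. C1 stands between it and N2, and C6 stands between it and O3.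

Open questions for later me. Does a change this far from Si5 touch the barrier at all? Do the two transition states differ in their bonds at Si5, or in charge? Where does each step end?

Energies need a convention: the level is ωB97M-V/def2-TZVP//B3LYP-D3(BJ)/def2-SVP in the gas phase and the energies are given in electronic energy, unless something else is named; a barrier is counted from the reactant at its lowest located minimum. Now the barrier itself: from the methyl member to the propanoyl member the barrier in electronic energy above the reactant at its lowest located minimum at ωB97M-V/def2-TZVP//B3LYP-D3(BJ)/def2-SVP in the gas phase goes down by 5.5 kcal/mol, from 7.5 kcal/mol to 2.0 kcal/mol.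

On to the transition states, and another convention: charges are IAO charges and bond orders are Wiberg bond orders in the IAO basis, at B3LYP-D3(BJ)/def2-SVP. Each of N2 and O3 stands two bonds from C7, and the drawing gives neither one priority. I'll take the new bond N2-Si5, then O3-Si5. Which of the two has come further? For one member there is a clear answer: N2-Si5 is further along than O3-Si5 at the transition state of the methyl member.

How far along the path do the two saddle points sit? In the calculation, the transition state is central in both members.

O3 is the atom that Si5 leaves, so its charge is worth noting for each member. The methyl member carries -0.49 e on O3 at the transition state of the methyl member, and the propanoyl member carries -0.47 e on O3 at the transition state of the propanoyl member.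

Next come the remaining measures at the saddle point, member against member: the two members are about the same in the mean share of their change in bond order that the two forming and breaking bonds have made, the charge on N2, the charge on Si5 and the synchronicity, all at the transition state.

Now the end of the step, where O3 carries a double bond to C6 and Si5 sits on N2. Comparing the two sides of each reaction, the reaction energy in electronic energy between the separate, relaxed molecules of the two sides at ωB97M-V/def2-TZVP//B3LYP-D3(BJ)/def2-SVP in the gas phase for the propanoyl member, -2.0 kcal/mol, is lower than that for the methyl member, 4.4 kcal/mol.

Last entry in these notes, the two barriers once more: the barrier in electronic energy above the reactant at its lowest located minimum at B3LYP-D3(BJ)/def2-SVP in the gas phase for the methyl member, 4.8 kcal/mol, is higher than that for the propanoyl member, 2.0 kcal/mol.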